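The bonds to be made and broken in `COC[Si:9](C)(C)[N:6](C)[C:3](C)=[O:7]>>COC[Si:9](C)(C)[O:7]/[C:3](C)=[N:6]/C` both lie at Si9: Si9-O7 forms and Si9-N6 breaks. The step drawn here, read from left to right, is a 1,3-shift of a silyl group from nitrogen to oxygen. The reactant is an amide: N6 bears Si9, a methyl group and C3, and C3 bears a methyl group and is double-bonded to O7. Si9 carries two methyl groups and a methoxymethyl group, whose methylene carbon is the atom bonded to silicon. The product is a silyl imidate, in which O7 bears Si9. The C3-O7 bond drops to a single bond, and the N6-C3 bond rises to a double bond. N6 now has two neighbours, C3 and its methyl group, and C3 has three: N6, O7 and its methyl group. The drawing fixes the arrangement at the new double bond: across N6-C3, the methyl group on N6 stands opposite O7 and on the same side as the methyl group on C3. Neither molecule carries a formal charge. All energies are electronic energies in the gas phase; by reaction energy is meant the difference between the reactant and the product, each at its lowest located minimum; one set of geometries, optimised at B3LYP-D3(BJ)/def2-SVP, serves both levels. For this step the calculation gives a reaction energy of 5.9 kcal/mol at B3LYP-D3(BJ)/def2-SVP and of 3.7 kcal/mol at B3LYP-D3(BJ)/def2-TZVP; the shift is -2.2 kcal/mol. Over 198 counted steps of this class, the shift has a median of -1.7 kcal/mol, eight of ten from -2.3 kcal/mol to -1.5 kcal/mol; among those counted, this step lies inside that span. With a further step of this class in hand, take 1.7 kcal/mol off the value at B3LYP-D3(BJ)/def2-SVP, and the result estimates that step's reaction energy at B3LYP-D3(BJ)/def2-TZVP; 0.6 kcal/mol is the margin, as far as that span reaches from the median; that margin is on the change of level alone. Worked on this step, 5.9 kcal/mol less 1.7 kcal/mol makes 4.2 kcal/mol, against 3.7 kcal/mol at B3LYP-D3(BJ)/def2-TZVP, 0.5 kcal/mol away, inside the margin.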